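`Br[C:4]#[N+:6][O-:9].c1cc([C:8]2=[CH:1]CCC2)ccn1`

Bromine sits on C4 and a pyridine ring sits on C8, and those are the two groups to note on the reacting atoms in `Br[C:4]#[N+:6][O-:9].c1cc([C:8]2=[CH:1]CCC2)ccn1>>Br[C:4]1=[N:6][O:9][C@:8]2(c3ccncc3)CCC[C@H:1]12`. C4 is joined to N6, and N6 carries O9. In the other molecule, C8 and C1 are the two ends of the ring double bond. C8 holds the pyridine ring, attached through the carbon opposite the ring nitrogen, while C1 holds one hydrogen. Three methylene groups link C1 back to C8 and complete a five-membered carbon ring.

On the right of the arrow, C4-C1 is a new bond and O9-C8 is a new bond, so a new five-membered ring of C4, N6, O9, C8 and C1 closes onto the carbon ring. C1-C8 drops to a single bond. C4-N6 is drawn triple on the left and double on the right. Bromine stays on C4, and the pyridine ring stays on C8.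

The step drawn here, read from left to right, is a 1,3-dipolar cycloaddition of a nitrile oxide to an alkene.

At the saddle point the reacting atoms form a ring of five atoms. That saddle point and the minima on both sides were optimised at B3LYP-D3(BJ)/def2-SVP, and every other level here is a single point on those geometries. How high is the barrier at the geometry's own level, what is the energy change of the whole step, and how far do these numbers differ from level to level?

Energies are given in electronic energy at B3LYP-D3(BJ)/def2-SVP in the gas phase and a barrier is counted from the separated molecules, unless something else is named. For this step the calculation has a 2.4 kcal/mol barrier at B3LYP-D3(BJ)/def2-SVP in the gas phase, in electronic energy, above the separated molecules. The whole step comes to a -52.0 kcal/mol reaction energy at B3LYP-D3(BJ)/def2-SVP in the gas phase, in electronic energy, between the separate, relaxed molecules of the two sides.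

Now take one functional after another on the basis set of the geometry's level. The first single point carries an 11.6 kcal/mol barrier at B3LYP/def2-SVP//B3LYP-D3(BJ)/def2-SVP in the gas phase, in electronic energy, above the separated molecules. Its figure for the whole step is a -43.1 kcal/mol reaction energy at B3LYP/def2-SVP//B3LYP-D3(BJ)/def2-SVP in the gas phase, in electronic energy, between the separate, relaxed molecules of the two sides. Going from B3LYP-D3(BJ)/def2-SVP to B3LYP/def2-SVP//B3LYP-D3(BJ)/def2-SVP, in electronic energy in the gas phase, raises the barrier, counted from the separated molecules, by 9.2 kcal/mol.

Next comes a 7.4 kcal/mol barrier at ωB97X-D/def2-SVP//B3LYP-D3(BJ)/def2-SVP in the gas phase, in electronic energy, above the separated molecules. Beside it stands a -58.2 kcal/mol reaction energy at ωB97X-D/def2-SVP//B3LYP-D3(BJ)/def2-SVP in the gas phase, in electronic energy, between the separate, relaxed molecules of the two sides. Going from B3LYP-D3(BJ)/def2-SVP to ωB97X-D/def2-SVP//B3LYP-D3(BJ)/def2-SVP, in electronic energy in the gas phase, raises the barrier, counted from the separated molecules, by 5.0 kcal/mol.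

What happens to the barrier once the basis set changes as well? One single point gives a 5.7 kcal/mol barrier at PBE0-D3(BJ)/def2-TZVP//B3LYP-D3(BJ)/def2-SVP in the gas phase, in electronic energy, above the separated molecules. For the whole step it gives a -55.6 kcal/mol reaction energy at PBE0-D3(BJ)/def2-TZVP//B3LYP-D3(BJ)/def2-SVP in the gas phase, in electronic energy, between the separate, relaxed molecules of the two sides. Going from B3LYP-D3(BJ)/def2-SVP to PBE0-D3(BJ)/def2-TZVP//B3LYP-D3(BJ)/def2-SVP, in electronic energy in the gas phase, raises the barrier, counted from the separated molecules, by 3.3 kcal/mol.

Two levels remain, and they share one basis set. The calculation arrives at a 6.9 kcal/mol barrier at M06-2X/6-31G(d)//B3LYP-D3(BJ)/def2-SVP in the gas phase, in electronic energy, above the separated molecules. The energy of the whole step is a -63.7 kcal/mol reaction energy at M06-2X/6-31G(d)//B3LYP-D3(BJ)/def2-SVP in the gas phase, in electronic energy, between the separate, relaxed molecules of the two sides. Going from B3LYP-D3(BJ)/def2-SVP to M06-2X/6-31G(d)//B3LYP-D3(BJ)/def2-SVP, in electronic energy in the gas phase, raises the barrier, counted from the separated molecules, by 4.5 kcal/mol.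

The remaining level puts the whole step at a -57.3 kcal/mol reaction energy at B3LYP-D3(BJ)/6-31G(d)//B3LYP-D3(BJ)/def2-SVP in the gas phase, in electronic energy, between the separate, relaxed molecules of the two sides. Going from B3LYP-D3(BJ)/def2-SVP to B3LYP-D3(BJ)/6-31G(d)//B3LYP-D3(BJ)/def2-SVP, in electronic energy in the gas phase, lowers the barrier, counted from the separated molecules, by 1.9 kcal/mol. That leaves two starting points for its barrier. This saddle point carries a 0.5 kcal/mol barrier at B3LYP-D3(BJ)/6-31G(d)//B3LYP-D3(BJ)/def2-SVP in the gas phase, in electronic energy, above the separated molecules and an 8.2 kcal/mol barrier at B3LYP-D3(BJ)/6-31G(d)//B3LYP-D3(BJ)/def2-SVP in the gas phase, in electronic energy, above the complex of the two partners. The depth of the complex is no sharp number here: in a double-zeta basis close partners borrow each other's basis functions, and that lowers both the complex and the transition state by a few kcal/mol against the separated molecules.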